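The forecaster could see the drawn structures, the level and the bonds that change. It could see no number from the calculation. I start from the same drawing: `CCC(=O)[N-:2][N+:1](C)=[CH2:9].C[C:8]#[C:4]CO>>CCC(=O)[N:2]1[N:1](C)[CH2:9][C:8](C)=[C:4]1CO`.

As drawn, from left to right, this step is a 1,3-dipolar cycloaddition of an azomethine imine to an alkyne.

Partner A is `[CH2:9]=[N+:1](C)[N-:2]C(=O)CC`, which bears N1, N2 and C9, and partner B is `C[C:8]#[C:4]CO`, which bears C4 and C8.

I read the atoms one at a time. N2 carries the negative charge and the acyl group. N1 carries the positive charge, a methyl group and the double bond to C9. C8 carries a methyl group. C4 carries a hydroxymethyl group. Two bonds form, C9-C8 and N2-C4. C9-N1 drops to a single bond. C8-C4 drops to a double bond. The product is drawn with a five-membered ring. That much is certain, and I move on.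

Now I retrace the forecaster's reasoning. The forecaster reasoned that the acyl group would damp N2 and make the dipole a little sluggish. It judged the alkyne to be unactivated. The forecaster expected a frontier gap that would be modest but not small. From that it guessed a barrier typical of neutral dipolar additions. It reasoned that C9 would be the softer end and would lead toward C8. N2 should trail toward C4, so the forecaster expected the C9-C8 distance to be the shorter of the two at the transition state. It reasoned that neither distance would have reached covalent contact. The forecaster expected the alkyne to be only partly bent and the addition to be fairly exothermic. The forecaster concluded that the transition state would be early.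

I leave the forecast there and turn to the calculation. I fix the convention before I touch an energy. Unless something else is named, an energy here is an electronic energy with zero-point energy at ωB97M-V/def2-TZVP on geometries from B3LYP-D3(BJ)/def2-SVP in the gas phase, and a barrier is counted from the complex of the two partners.

I check the shape of the path. The path runs in one stage, and the saddle point carries a single imaginary frequency of 294i cm-1.

Next come the frontier orbitals. Partner A brings the HOMO of partner A at -6.1 eV at B3LYP-D3(BJ)/def2-SVP and the LUMO of partner A at -1.8 eV at B3LYP-D3(BJ)/def2-SVP. Partner B brings the HOMO of partner B at -7.0 eV at B3LYP-D3(BJ)/def2-SVP and the LUMO of partner B at 0.7 eV at B3LYP-D3(BJ)/def2-SVP. The gap from the HOMO of partner B to the LUMO of partner A at B3LYP-D3(BJ)/def2-SVP, 5.2 eV, is smaller than the gap from the HOMO of partner A to the LUMO of partner B at B3LYP-D3(BJ)/def2-SVP, 6.7 eV.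

I want the height now. I write down a barrier in electronic energy above the separated molecules at B3LYP-D3(BJ)/def2-SVP in the gas phase that comes to 5.4 kcal/mol. I set beside it a barrier in electronic energy with zero-point energy above the complex of the two partners at ωB97M-V/def2-TZVP//B3LYP-D3(BJ)/def2-SVP in the gas phase that comes to 9.6 kcal/mol. The blind forecast of 18.0 kcal/mol for the barrier in electronic energy with zero-point energy above the complex of the two partners at ωB97M-V/def2-TZVP//B3LYP-D3(BJ)/def2-SVP in the gas phase lies 8.4 kcal/mol over the calculated value.

The price of reaching that geometry is my next question. The electronic distortion energy of partner A at B3LYP-D3(BJ)/def2-SVP in the gas phase, 23.6 kcal/mol, is larger than that of partner B, 9.6 kcal/mol. I place an electronic interaction energy of -27.9 kcal/mol between the two distorted partners at the transition state at B3LYP-D3(BJ)/def2-SVP in the gas phase next to it.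

The far end of the path comes now. I record a -65.0 kcal/mol reaction energy in electronic energy with zero-point energy between the minima at the two ends of the path at ωB97M-V/def2-TZVP//B3LYP-D3(BJ)/def2-SVP in the gas phase.

I go to the new bonds one at a time. For C9-C8 I anchor on C9-C8 at 1.51 Å at the product end of the path. Then comes C9-C8 at 2.29 Å at the transition state. The forecast of 2.22 Å for C9-C8 is 0.07 Å shorter than the calculated value and counts as a hit.

One new bond remains. I write N2-C4 at 1.43 Å at the product end of the path beside N2-C4 at 2.42 Å at the transition state. The forecast of 2.60 Å for N2-C4 is 0.18 Å longer than the calculated value.

How far have the bonds come? I need the scheme for that. Charges are IAO charges and bond orders are Wiberg bond orders in the IAO basis, at B3LYP-D3(BJ)/def2-SVP.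

I take the new bonds again and read a C9-C8 bond order of 0.26 at the transition state and an N2-C4 bond order of 0.18. Now the bonds that were multiple in the partners. I read a C9-N1 bond order of 1.45 and a C8-C4 bond order of 2.51.

I convert this into progress. C9-C8 has covered 26% of the way to its product bond order, and N2-C4 has covered 17% of the way to its product bond order. The two forming bonds have made 22% of their change in bond order on average.

Now the position of the saddle point on the path. The blind forecast that the transition state would be early holds: the transition state is early.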